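What could the forecaster see? It saw the structures, the bonds that change and the setting of the calculation; it saw no number. The step as drawn is this: `c1(csc(-c2cc(sc2SC)/C(N)=N\[H])n1)-c1[c:6]([Cl:7])nccc1.c1cc[n-:1]n1>>c1c(-c2nc(-c3c(sc(c3)/C(N)=N\[H])SC)sc2)[c:6](-[n:1]2nccc2)ncc1.[Cl-:7]`

In kind, the step is an attack by an anionic nucleophile at an aromatic carbon that bears a halogen.

The substrate holds a six-membered ring with one nitrogen in it. C6 of that ring stands beside that nitrogen and carries Cl7. The pyrazolide bears its negative charge on N1. On the right of the arrow, C6 carries N1 and chloride stands apart. C6-N1 forms and C6-Cl7 breaks. What has to be known next is how high the barrier stands and how long each of these bonds is at the transition state.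

From the structures alone, the forecaster reasoned that the ring nitrogen beside C6 would take up negative charge when N1 attacks. It expected chloride to be a fair leaving group and the pyrazolide to be a fairly stabilised anion. The forecaster pictured a transition state with the nitrogen bond largely formed and the carbon-chlorine bond stretched but unbroken. The forecaster argued that the two partners would be strongly bound by ion-dipole attraction. It thought that much of this attraction would have to be given up at the attack geometry.

Before any energy can be read, what stands behind it has to be known. The coordinates and energies were produced by OrbMol v2, a neural network potential. Throughout, counting starts at the complex of the two partners, with gas-phase free energy (Grimme's treatment of low modes, 1 atm and 298 K).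

How high is the climb, then? The step has a barrier of 18.3 kcal/mol. The blind guess of 17.0 kcal/mol for the barrier proved 1.3 kcal/mol too low. The barrier starts from one arrangement and conformer of the partners, and a lower one may exist.

And the energy of the whole step? The computation shows a -28.4 kcal/mol reaction energy, from the first minimum to the last, with the products together as one complex.

Next comes the question of how much of each bond exists at the transition state, and that needs a definition. Charges and Wiberg bond orders are those of GFN2-xTB. The structure in question carries a bond order of 0.43 for C6-N1 at the saddle point and a bond order of 0.85 for C6-Cl7.

Which lengths go with these orders? For the new bond, the calculation gives C6-N1 of length 1.42 Å at the path's product end and C6-N1 at 1.95 Å in the transition structure. The forecast of 1.85 Å for C6-N1 lay 0.10 Å too short.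

And the bond to chlorine? The optimised structures show a C6-Cl7 length of 1.75 Å at the start of the path and C6-Cl7 at 1.83 Å in the transition state. The forecast of 2.02 Å for C6-Cl7 turned out 0.19 Å too long. The potential was trained to match ωB97M-V with def2-TZVPD. One shift fitted to DFT on related steps lowered the energy of the saddle point by three tenths of a kcal/mol.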